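How high is the barrier for this ring to lose carbon dioxide, and how much does that number depend on the level of theory?

Let us start with the drawing: `O=[C:3]1[CH2:8][C@:6](c2ccccn2)(C(F)(F)F)[O:5]1>>O=[C:3]=[O:5].FC(F)(F)[C:6](c1ccccn1)=[CH2:8]`. The ring of the reactant has four members. C6 carries two groups outside the ring: a trifluoromethyl group and a pyridine ring joined through the carbon next to its nitrogen. C8, its neighbour in the ring, is a methylene carbon. C3 is the carbonyl carbon, and O5 links C3 back to C6. Now read the two sides against each other. C8-C3 breaks and C6-O5 breaks. C8-C6 rises to a double bond in the alkene, and O5-C3 rises to a double bond in carbon dioxide. As drawn, from left to right, this step is a loss of carbon dioxide from a beta-lactone ([2+2] cycloreversion to an alkene).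

Two questions stay open. How high does the saddle point between these two sides lie, and how far does that figure differ from one level to the next? The saddle point and the minima on both sides were optimised at B3LYP-D3(BJ)/def2-SVP, and each other level below is a single point on those geometries.

What follows is electronic energy at B3LYP-D3(BJ)/def2-SVP in the gas phase wherever nothing else is named, with each barrier counted from the reactant at its lowest located minimum. For the saddle point, the calculation finds a barrier in electronic energy above the reactant at its lowest located minimum at B3LYP-D3(BJ)/def2-SVP in the gas phase that comes to 38.6 kcal/mol. The step as a whole comes with a -11.1 kcal/mol reaction energy in electronic energy between the separate, relaxed molecules of the two sides at B3LYP-D3(BJ)/def2-SVP in the gas phase.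

Let us keep the functional and change the basis set. The step now has a barrier in electronic energy above the reactant at its lowest located minimum at B3LYP-D3(BJ)/def2-TZVP//B3LYP-D3(BJ)/def2-SVP in the gas phase that comes to 36.3 kcal/mol. Beside it stands a -17.1 kcal/mol reaction energy in electronic energy between the separate, relaxed molecules of the two sides at B3LYP-D3(BJ)/def2-TZVP//B3LYP-D3(BJ)/def2-SVP in the gas phase. Going from B3LYP-D3(BJ)/def2-SVP to B3LYP-D3(BJ)/def2-TZVP//B3LYP-D3(BJ)/def2-SVP, in electronic energy in the gas phase, lowers the barrier, counted from the reactant at its lowest located minimum, by 2.3 kcal/mol.

Next comes another functional, taken with two basis sets. With the first of them, the saddle point lies at a barrier in electronic energy above the reactant at its lowest located minimum at M06-2X/6-311+G(d,p)//B3LYP-D3(BJ)/def2-SVP in the gas phase that comes to 47.4 kcal/mol. For the two sides, the calculation has a -11.1 kcal/mol reaction energy in electronic energy between the separate, relaxed molecules of the two sides at M06-2X/6-311+G(d,p)//B3LYP-D3(BJ)/def2-SVP in the gas phase. Going from B3LYP-D3(BJ)/def2-SVP to M06-2X/6-311+G(d,p)//B3LYP-D3(BJ)/def2-SVP, in electronic energy in the gas phase, raises the barrier, counted from the reactant at its lowest located minimum, by 8.8 kcal/mol.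

With the second basis set, the step carries a barrier in electronic energy above the reactant at its lowest located minimum at M06-2X/def2-TZVP//B3LYP-D3(BJ)/def2-SVP in the gas phase that comes to 47.7 kcal/mol. Its two sides are separated by a -11.8 kcal/mol reaction energy in electronic energy between the separate, relaxed molecules of the two sides at M06-2X/def2-TZVP//B3LYP-D3(BJ)/def2-SVP in the gas phase. Going from B3LYP-D3(BJ)/def2-SVP to M06-2X/def2-TZVP//B3LYP-D3(BJ)/def2-SVP, in electronic energy in the gas phase, raises the barrier, counted from the reactant at its lowest located minimum, by 9.1 kcal/mol.

Two further functionals remain, each with its own basis set. The first of these gives the saddle point a barrier in electronic energy above the reactant at its lowest located minimum at ωB97M-V/def2-TZVP//B3LYP-D3(BJ)/def2-SVP in the gas phase that comes to 47.1 kcal/mol. With it goes a -9.5 kcal/mol reaction energy in electronic energy between the separate, relaxed molecules of the two sides at ωB97M-V/def2-TZVP//B3LYP-D3(BJ)/def2-SVP in the gas phase. Going from B3LYP-D3(BJ)/def2-SVP to ωB97M-V/def2-TZVP//B3LYP-D3(BJ)/def2-SVP, in electronic energy in the gas phase, raises the barrier, counted from the reactant at its lowest located minimum, by 8.5 kcal/mol.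

The remaining level brings us back to a basis set already met in the first line of this account. There the loss of carbon dioxide has a barrier in electronic energy above the reactant at its lowest located minimum at ωB97X-D/def2-SVP//B3LYP-D3(BJ)/def2-SVP in the gas phase that comes to 48.1 kcal/mol. The two sides stand apart by a -6.5 kcal/mol reaction energy in electronic energy between the separate, relaxed molecules of the two sides at ωB97X-D/def2-SVP//B3LYP-D3(BJ)/def2-SVP in the gas phase. Going from B3LYP-D3(BJ)/def2-SVP to ωB97X-D/def2-SVP//B3LYP-D3(BJ)/def2-SVP, in electronic energy in the gas phase, raises the barrier, counted from the reactant at its lowest located minimum, by 9.5 kcal/mol.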